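Start with what the drawings commit us to. In `C/[N:3]=[N+:4](\C)[N-:9]C(=O)C(F)(F)F` the three nitrogens form a chain. N3 at one end carries a methyl group and is doubly bonded to N4, the central atom, which carries a second methyl group and the formal positive charge. N9 at the other end carries the formal negative charge and the trifluoroacetyl group. In `CC[C:5]#[C:7]C` the triple bond joins C5, which bears an ethyl group, to C7, which bears a methyl group. The two nitrogen ends are thus different, and the two alkyne carbons are different as well. Each nitrogen end can meet either carbon, which gives two ways of joining the same pair of molecules.

Path 2, written out as `C/[N:3]=[N+:4](\C)[N-:9]C(=O)C(F)(F)F.CC[C:5]#[C:7]C>>CC[C:5]1=[C:7](C)[N:9](C(=O)C(F)(F)F)[N:4](C)[N:3]1C`, forms N3-C5 and N9-C7. Path 1, written out as `C/[N:3]=[N+:4](\C)[N-:9]C(=O)C(F)(F)F.CC[C:5]#[C:7]C>>CC[C:5]1=[C:7](C)[N:3](C)[N:4](C)[N:9]1C(=O)C(F)(F)F`, forms N3-C7 and N9-C5. On each path N3-N4 drops to a single bond, C5-C7 drops to a double bond, and a ring of five atoms closes. The two rings differ in one respect: the nitrogen with the trifluoroacetyl group stands beside C7 in the product of path 2 and beside C5 in the product of path 1.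

Which pairing has the lower barrier, if either does? Three things have to be known before that question can be answered: what each transition state looks like, how high each barrier is, and whether the gap between them can bear a verdict.

Begin with path 2, where the reacting atoms form a ring of five atoms at the saddle point. Are the two new bonds equally short there? In the optimised structure, N3-C5 at the transition state of path 2, 2.13 Å, is shorter than N9-C7, 2.21 Å. A length is one thing and progress another, and progress needs a yardstick: the bond orders are of Wiberg's kind, in the IAO basis, at B3LYP-D3(BJ)/def2-SVP. On that yardstick, at the transition state of path 2, N3-C5 and N9-C7 are about equally far along.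

Does path 1 look any different? Its reacting atoms also form a ring of five atoms at the saddle point, and the optimised structure has this: N3-C7 at the transition state of path 1, 2.15 Å, is shorter than N9-C5, 2.20 Å. By bond order, at the transition state of path 1, N3-C7 and N9-C5 are about equally far along. And where along the way do these two saddle points stand? The transition state is early in both paths.

Heights are the next thing to pin down, and they need a convention: unless something else is named, an energy here is an electronic energy at ωB97M-V/def2-TZVP on geometries from B3LYP-D3(BJ)/def2-SVP in the gas phase, and a barrier is counted from the separated molecules. How high, then, are the two barriers? The barrier in electronic energy above the separated molecules at ωB97M-V/def2-TZVP//B3LYP-D3(BJ)/def2-SVP in the gas phase on path 2, 13.3 kcal/mol, and that on path 1, 13.5 kcal/mol, are about the same.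

Can a gap of that size carry a verdict? The barrier in electronic energy above the separated molecules at ωB97M-V/def2-TZVP//B3LYP-D3(BJ)/def2-SVP in the gas phase of path 1 and that of path 2 lie 0.2 kcal/mol apart, which counts as about the same. On these energies, path 2 and path 1 lie too close to name a winner.

Does anything at the saddle points set the paths apart? The two paths are about the same in the mean share of their change in bond order that the two forming bonds have made and the synchronicity, all at the transition state.

The two rings remain, with the trifluoroacetyl nitrogen beside a different carbon in each. What do the two sides of the reaction come to in energy? The reaction energy in electronic energy between the separate, relaxed molecules of the two sides at ωB97M-V/def2-TZVP//B3LYP-D3(BJ)/def2-SVP in the gas phase on path 1, -63.1 kcal/mol, is lower than that on path 2, -61.5 kcal/mol.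

A sceptic has one check left: how far does the gap between the barriers hang on the method behind the energies? The barrier in electronic energy above the separated molecules at B3LYP-D3(BJ)/def2-SVP in the gas phase on path 2, 6.6 kcal/mol, and that on path 1, 6.8 kcal/mol, are about the same.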